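`C[S@@:4](=O)[O:5][CH2:2][C:3]#[C:6]c1ccc(F)cc1`

Student: When people quote the barrier of this step, which number do they mean?

Tutor: Start with the bonds. C6-S4 has to form and C2-O5 has to break. The reaction as drawn is `C[S@@:4](=O)[O:5][CH2:2][C:3]#[C:6]c1ccc(F)cc1>>C[S@@:4](=O)(=[O:5])[C:6](c1ccc(F)cc1)=[C:3]=[CH2:2]`. As drawn, from left to right, this step is a [2,3] rearrangement of a propargyl sulfinate to an allenyl sulfone. Read the left side: O5 links S4 to the methylene carbon C2, C2 is bonded to C3, and C3 is joined to C6 by a triple bond, with the fluorophenyl ring on C6. On the right, S4 carries its methyl group, two oxygens and C6, while C6, C3 and C2 form a chain of two double bonds. So C3-C2 rises to a double bond, O5-S4 rises to a double bond, and the triple bond C6-C3 becomes a double bond. At the saddle point the reacting atoms form a ring of five atoms.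

Two questions are open. How high does this saddle point stand above the reactant? And does its height stay one number when the kind of energy changes?

We need a convention before any energy: the level is ωB97M-V/def2-TZVP//B3LYP-D3(BJ)/def2-SVP in the gas phase and the energies are given in electronic energy, unless something else is named; a barrier is counted from the reactant at its lowest located minimum. The calculation finds a barrier of 32.9 kcal/mol at ωB97M-V/def2-TZVP//B3LYP-D3(BJ)/def2-SVP in the gas phase, in electronic energy, above the reactant at its lowest located minimum.

Now keep the saddle point fixed and climb through the kinds of energy, one rung at a time. The next rung carries a barrier of 31.3 kcal/mol at ωB97M-V/def2-TZVP//B3LYP-D3(BJ)/def2-SVP in the gas phase, in electronic energy with zero-point energy, above the reactant at its lowest located minimum. The enthalpy of activation is the enthalpy of the saddle point minus that of the reactant, with the zero-point and thermal vibrational terms included. This rung gives a barrier of 31.1 kcal/mol at ωB97M-V/def2-TZVP//B3LYP-D3(BJ)/def2-SVP in the gas phase, in enthalpy, above the reactant at its lowest located minimum. The next rung has a barrier of 32.0 kcal/mol at ωB97M-V/def2-TZVP//B3LYP-D3(BJ)/def2-SVP in the gas phase, in free energy (harmonic, 1 atm), above the reactant at its lowest located minimum. Going from electronic energy to free energy (harmonic, 1 atm) at B3LYP-D3(BJ)/def2-SVP in the gas phase moves the barrier, counted from the reactant at its lowest located minimum, by 0.9 kcal/mol, which counts as about the same. The treatment of low modes is the next switch, and it gives a barrier of 31.7 kcal/mol at ωB97M-V/def2-TZVP//B3LYP-D3(BJ)/def2-SVP in the gas phase, in free energy (low modes after Grimme, 1 atm), above the reactant at its lowest located minimum. The standard state is the last switch, and the two treatments come to a barrier of 32.0 kcal/mol at ωB97M-V/def2-TZVP//B3LYP-D3(BJ)/def2-SVP in the gas phase, in free energy (harmonic, 1 M), above the reactant at its lowest located minimum and a barrier of 31.7 kcal/mol at ωB97M-V/def2-TZVP//B3LYP-D3(BJ)/def2-SVP in the gas phase, in free energy (low modes after Grimme, 1 M), above the reactant at its lowest located minimum.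

Where does the step lead? The step has a 1.6 kcal/mol reaction energy at B3LYP-D3(BJ)/def2-SVP in the gas phase, in electronic energy, between the minima at the two ends of the path. It also has a -11.9 kcal/mol reaction energy at ωB97M-V/def2-TZVP//B3LYP-D3(BJ)/def2-SVP in the gas phase, in electronic energy, between the minima at the two ends of the path.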